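`C[c:1]1[o:8][c:4](=O)[nH][c:7]1O`

A: The bonds change within a ring of four reacting atoms at the saddle point: C4, C7, C1 and O8. The starting structure is `C[c:1]1[o:8][c:4](=O)[nH][c:7]1O`, a ring of five atoms as drawn, in which O8 links C1 and C4.
B: And the product?
A: `C[C:1](=[O:8])[C@:7]1(O)N[C:4]1=O`. The C4-O8 bond breaks, and C4-C7 is the new bond that closes a ring of three atoms as drawn, made of C7, the nitrogen and C4.
B: What becomes of O8 once it has left C4?
A: It stays on C1. C1-O8 rises to a double bond, giving an acetyl group on C7. C7-C1 drops to a single bond. C7 keeps its hydroxyl group, and C4 keeps its carbonyl oxygen.
B: So C4 moves from O8 to C7 in the same step. Where were the geometries found?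
A: The saddle point and the minima on both sides were optimised at B3LYP-D3(BJ)/def2-SVP. Each other level is a single point on those structures.
B: Then the open questions are these. How high is the barrier at the geometry's own level? What do the other levels give for it, and for the reaction energy?
A: The convention comes ahead of any energy: the level is B3LYP-D3(BJ)/def2-SVP in the gas phase and the energies are given in electronic energy, unless something else is named; a barrier is counted from the minimum at the reactant end of the path.
B: Now the barriers.
A: For the climb to this saddle point, with the saddle point and the minima on both sides kept as optimised at B3LYP-D3(BJ)/def2-SVP, the barrier in electronic energy above the minimum at the reactant end of the path in the gas phase comes to 62.8 kcal/mol at B3LYP-D3(BJ)/def2-SVP, 63.2 kcal/mol at B3LYP/def2-SVP and 66.8 kcal/mol at M06-2X/def2-TZVP.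
B: And the reaction energies, in the same order of levels?
A: At the geometry's own level the calculation finds a 37.0 kcal/mol reaction energy in electronic energy between the minima at the two ends of the path at B3LYP-D3(BJ)/def2-SVP in the gas phase. Next comes a 37.2 kcal/mol reaction energy in electronic energy between the minima at the two ends of the path at B3LYP/def2-SVP//B3LYP-D3(BJ)/def2-SVP in the gas phase. The third value is a 36.6 kcal/mol reaction energy in electronic energy between the minima at the two ends of the path at M06-2X/def2-TZVP//B3LYP-D3(BJ)/def2-SVP in the gas phase.
B: What are the shifts of the barrier against the geometry's own level?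
A: Going from B3LYP-D3(BJ)/def2-SVP to B3LYP/def2-SVP//B3LYP-D3(BJ)/def2-SVP, in electronic energy in the gas phase, moves the barrier, counted from the minimum at the reactant end of the path, by 0.4 kcal/mol, which counts as about the same.
B: And the remaining level?
A: Going from B3LYP-D3(BJ)/def2-SVP to M06-2X/def2-TZVP//B3LYP-D3(BJ)/def2-SVP, in electronic energy in the gas phase, raises the barrier, counted from the minimum at the reactant end of the path, by 4.0 kcal/mol.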